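Take the step on the board today: `C[c:6]1[n:7][cH:5][cH:3][n:10][n:1]1.C[C:2](C=O)=[CH2:11]>>C[C@:6]12[N:7]=[CH:5][C@H:3]([N:10]=[N:1]1)[CH2:11][C@@:2]2(C)C=O`. Start with what sits on the reacting atoms. The azine `C[c:6]1[n:7][cH:5][cH:3][n:10][n:1]1` is a six-membered ring of three carbons and three nitrogens. In that ring, C6 carries a methyl group and stands between two nitrogens, N1 and N7. Across from it, C3 carries a hydrogen, and its neighbours are N10 and C5. Now the other partner, `[CH2:11]=[C:2](C)C=O`. Its carbon-carbon double bond is C2-C11. C2 carries a methyl group and an aldehyde group, and C11 is a methylene end.

Which atom goes to which? Read the product, `C[C@@:6]12[N:7]=[CH:5][C@@H:3]([CH2:11][C@@:2]1(C)C=O)[N:10]=[N:1]2`. C2 is bonded to C6 there, so the two carbons that carry methyl groups become neighbours, and C11 is bonded to C3. Two bonds form, C6-C2 and C3-C11. Three two-atom bridges now join C6 and C3: N1 with N10, N7 with C5, and C2 with C11. What happens to the bonds already there? C2-C11 drops to a single bond. N1-N10 rises to a double bond, and N7-C5 rises to a double bond. C6-N1 drops to a single bond, C6-N7 drops to a single bond, N10-C3 drops to a single bond, and C5-C3 drops to a single bond. That is a lot of change for one drawn arrow.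

As drawn, from left to right, this step is a Diels-Alder reaction of an azine with an alkene.

So what is open? Where along the path does the transition state lie? How high is it? And do C6-C2 and C3-C11 change together or one after the other?

You need two conventions to follow the path. Keep in mind that what follows is electronic energy at B3LYP-D3(BJ)/def2-SVP in the gas phase wherever nothing else is named, with each barrier counted from the complex of the two partners. For the bonds, the bond orders are of Wiberg's kind, in the IAO basis.

Keep your eyes on two distances, the one between C6 and C2 and the one between C3 and C11. 4% into the stretch of the path in which the bonds change, the electronic energy at B3LYP-D3(BJ)/def2-SVP in the gas phase stands at 9.9 kcal/mol above the complex of the two partners; C6-C2 is 2.75 Å long (bond order 0.04), C3-C11 is 2.50 Å long (0.08).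

Now go to the top of the profile. Where does it lie? The transition state comes at 47% of the stretch of the path in which the bonds change, and judged by how far the bond changes have come, the transition state is central. How high is it? The saddle point carries a barrier of 24.0 kcal/mol in electronic energy above the complex of the two partners at B3LYP-D3(BJ)/def2-SVP in the gas phase. Beside it stands a barrier of 26.2 kcal/mol in electronic energy above the complex of the two partners at ωB97M-V/def2-TZVP//B3LYP-D3(BJ)/def2-SVP in the gas phase.

Next, compare the two new bonds with each other. What does the path say about their order? Along the path C6-C2 lags behind C3-C11, and at the transition state, C3-C11 is further along than C6-C2. Where does each of them reach its midpoint? C3-C11 is half changed at 45% of the stretch of the path in which the bonds change, and C6-C2 is half changed at 65% of that stretch. Does the path break into separate stages? Along the path the bonds change in one stage.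

Go on past the top now, and read the same two distances once more. 76% into the stretch of the path in which the bonds change, the electronic energy at B3LYP-D3(BJ)/def2-SVP in the gas phase stands at 15.8 kcal/mol above the complex of the two partners; C6-C2 is 2.09 Å long (bond order 0.56), C3-C11 is 1.62 Å long (0.87). The point at 76% of that stretch is not the path's end: its energy stands 15.6 kcal/mol above the minimum at the product end of the path. The calculation gives a reaction energy of 0.2 kcal/mol in electronic energy between the minima at the two ends of the path at B3LYP-D3(BJ)/def2-SVP in the gas phase. B3LYP-D3(BJ)/def2-SVP puts this step's reaction energy too high: on the same geometries ωB97M-V/def2-TZVP gives -7.2 kcal/mol. In electronic energy the step is therefore downhill, not uphill.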